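Let us put the step on the board: `[Cl:1][c:5]1cn(nc1C(F)(F)F)CC(=O)N1CCN(c2ccc(c(c2)OC)Cl)CC1.[c:2]1(ccc(F)cc1)[O-:9]>>FC(F)(c1nn(c[c:5]1[O:9][c:2]1ccc(cc1)F)CC(N1CCN(CC1)c1ccc(Cl)c(c1)OC)=O)F.[Cl-:1]`. We look at the substrate first. C5 is a carbon of a five-membered ring that holds two adjacent nitrogens, and Cl1 sits on it. One ring neighbour of C5 carries a hydrogen; the other carries the trifluoromethyl group. One ring nitrogen bears a methylene group, and that methylene is joined to an amide carbonyl. In the 4-fluorophenoxide, O9 carries the negative charge and sits on C2, with fluorine opposite on the ring. Comparing the two sides of the arrow, C5-O9 forms and C5-Cl1 breaks, and the product side holds chloride. In kind, the step is an attack of an anionic nucleophile on an aromatic carbon that carries a halogen.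

How high is the barrier of this step? Is that one number, or does it change with the kind of energy we quote and the zero we count from? We fix our terms: energies are gas-phase electronic energy, measured from the separated molecules, save where noted. The source of the coordinates and energies is OrbMol v2, a neural network potential.

Bare electronic energy comes first, and here the saddle point has a barrier of 7.5 kcal/mol in electronic energy above the isolated molecules. What happens when we go over to free energy? The barrier from the separate molecules climbs by 14.6 kcal/mol when free energy (Grimme's treatment of low modes, at 298 K and 1 atm) is used instead of electronic energy. The saddle point now has a barrier of 22.1 kcal/mol in free energy above the separated molecules. The treatment of low modes after Grimme gives each vibration an entropy between that of a harmonic oscillator and that of a free rotor, closer to the rotor the softer the vibration, while zero-point energy and enthalpy stay harmonic. The path began from a single starting conformer.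

From where do we count? Two partners offer two zeros, and so far we have used one of them. We take the other, and the saddle point has a barrier of 34.0 kcal/mol in electronic energy above the two partners' complex. The electronic barrier is 26.5 kcal/mol higher from the partners' complex than from the separate molecules. Its companion in the other kind of energy is a barrier of 34.9 kcal/mol in free energy above the partners' complex.

Where does the step lead? This step has a reaction energy of -17.1 kcal/mol in electronic energy from the first minimum to the last, where the products remain together as one complex (a count from the complex of the reactants, not from the isolated molecules). The potential imitates ωB97M-V/def2-TZVPD. The energy of the saddle point was lowered by three tenths of a kcal/mol, a shift fitted to DFT on related steps.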